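`[H]/[N:9]=[C:5](\[CH:3]=[C:1](N)N)[NH:4]C`

Two bonds to track. N4-C1 forms. N4-C5 breaks. I write the whole step down to keep the labels straight: `[H]/[N:9]=[C:5](\[CH:3]=[C:1](N)N)[NH:4]C>>C[NH:4][C:1](N)(N)[CH:3]=[C:5]=[NH:9]`.

I start from `[H]/[N:9]=[C:5](\[CH:3]=[C:1](N)N)[NH:4]C`. N4 is the nitrogen that carries the methyl group. It is bonded to C5. C5 also holds the double bond to N9 and a single bond to C3. C3 is doubly bonded to C1, and C1 carries two amino groups. I commit to that reading.

Now the move. N4 leaves C5 and lands on C1. The product is `C[NH:4][C:1](N)(N)[CH:3]=[C:5]=[NH:9]`. C1 now has three nitrogens and C3 around it, all by single bonds, so C1-C3 drops to a single bond. C5-C3 rises to a double bond. C5 keeps its double bond to N9, so it now sits between two double bonds.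

What does the saddle point look like? The reacting atoms N4, C1, C3 and C5 form a ring of four atoms there. The saddle point and the minima on both sides were optimised at B3LYP-D3(BJ)/def2-SVP. The other levels are single points on those geometries.

My questions are these. How high is the barrier at the geometry's own level? What do the other two functionals give for it? How far does the number move from level to level?

I need a convention for that: energies are given in electronic energy at B3LYP-D3(BJ)/def2-SVP in the gas phase, unless something else is named, and a barrier is counted from the minimum at the reactant end of the path.

I take the barriers one after another, and with the saddle point and the minima on both sides kept as optimised at B3LYP-D3(BJ)/def2-SVP, the barrier in electronic energy above the minimum at the reactant end of the path in the gas phase comes to 57.4 kcal/mol at M06-2X/def2-TZVP, 56.1 kcal/mol at ωB97M-V/def2-TZVP and 58.8 kcal/mol at B3LYP-D3(BJ)/def2-SVP.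

Next the reaction energies. At the geometry's own level the calculation gives a reaction energy of 35.9 kcal/mol in electronic energy between the minima at the two ends of the path at B3LYP-D3(BJ)/def2-SVP in the gas phase. The next functional gives a reaction energy of 30.9 kcal/mol in electronic energy between the minima at the two ends of the path at M06-2X/def2-TZVP//B3LYP-D3(BJ)/def2-SVP in the gas phase. The third gives a reaction energy of 30.9 kcal/mol in electronic energy between the minima at the two ends of the path at ωB97M-V/def2-TZVP//B3LYP-D3(BJ)/def2-SVP in the gas phase.

Now the shifts of the barrier, in the same order of levels. By the calculation, going from B3LYP-D3(BJ)/def2-SVP to M06-2X/def2-TZVP//B3LYP-D3(BJ)/def2-SVP, in electronic energy in the gas phase, lowers the barrier, counted from the minimum at the reactant end of the path, by 1.5 kcal/mol. Then, going from B3LYP-D3(BJ)/def2-SVP to ωB97M-V/def2-TZVP//B3LYP-D3(BJ)/def2-SVP, in electronic energy in the gas phase, lowers the barrier, counted from the minimum at the reactant end of the path, by 2.7 kcal/mol.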